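At the transition state of this hydrogen shift, where does the hydrogen stand between sulfur and silicon? We start from the structures on the board: `C[Si-:4](C)[S@H+:1]CCc1ccc(Br)cc1>>C[SiH:4](C)[S:1]CCc1ccc(Br)cc1`.

The step drawn here, read from left to right, is a shift of a hydrogen from sulfur to silicon in the Lewis adduct of a silylene with a single thiol molecule, the second half of the insertion into the S-H bond, computed in the gas phase.

Let us read the left side atom by atom. Si4 carries two methyl groups and is joined to S1. S1 carries H1 and a two-carbon chain that ends in a bromophenyl ring. That chain and the two methyl groups are drawn the same on both sides, and none of their bonds is drawn as changing. On the right side, the former H1 sits on Si4. Two bonds are therefore in play: Si4-H1 forms and S1-H1 breaks. We also note the formal charges, negative on Si4 and positive on S1 on the left, and gone from both atoms on the right.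

That leaves us three questions. How long are the two bonds to H1 at the transition state? How far has each one come? And where does the electron density go as H1 crosses over?

We can fix the two ends of the journey with an S1-H1 distance of 1.35 Å at the reactant end of the path and an Si4-H1 distance of 1.49 Å at the product end of the path. Between them, the optimised structure of the transition state has lengths of 1.67 Å for Si4-H1 and 1.66 Å for S1-H1 at the transition state.

A note on terms before we go on: bond orders are Wiberg bond orders in the IAO basis and charges are IAO charges, at B3LYP-D3(BJ)/def2-SVP. At this point on the path, the calculation finds Si4-H1 with a bond order of 0.54 at the transition state and S1-H1 with a bond order of 0.41. Now for the progress of each bond: Si4-H1 has made 60% of its change in bond order, and S1-H1 has made 60% of its change in bond order. Putting the two side by side, at the transition state, Si4-H1 and S1-H1 are about equally far along, with a synchronicity of 1.00 at the transition state. The transition state is late, and along the path the bonds change in one stage.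

What about the link between silicon and sulfur, drawn single on both sides? Here we find Si4-S1 with a bond order of 0.65 at the transition state.

Next we follow the charge on the three atoms at the centre of the shift. The path opens with a charge of 0.30 e on Si4 at the reactant end of the path, a charge of 0.15 e on S1 and a charge of 0.09 e on H1. Moving to the saddle point, we have a charge of 0.55 e on Si4 at the transition state, a charge of -0.11 e on S1 and a charge of 0.04 e on H1.

That leaves the energies: how high is the pass, and where does the step end? For all of them, unless the sentence names something else, read every energy as free energy (low modes after Grimme, 1 atm) at ωB97M-V/def2-TZVP on geometries from B3LYP-D3(BJ)/def2-SVP in the gas phase and every barrier as measured from the reactant at its lowest located minimum. The climb to the transition state comes out as an 11.7 kcal/mol barrier at ωB97M-V/def2-TZVP//B3LYP-D3(BJ)/def2-SVP in the gas phase, in free energy (low modes after Grimme, 1 atm), above the reactant at its lowest located minimum. The step closes with a reaction energy of -54.5 kcal/mol at ωB97M-V/def2-TZVP//B3LYP-D3(BJ)/def2-SVP in the gas phase, in free energy (low modes after Grimme, 1 atm), between the reactant and the product, each at its lowest located minimum.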